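Two bonds are at stake in `[nH]1c2c(cc1C([C@@H]1/C(=C/CO)C[N:8](CC1)C)=C)cccc2.C[CH2:1][Br:2]>>C=C(c1cc2ccccc2[nH]1)[C@H]1CC[N@@+:8](C)([CH2:1]C)C/C1=C\CO.[Br-:2]`: N8-C1 forms and C1-Br2 breaks. The step is an SN2 attack on an alkyl halide by a tertiary amine. N8 carries three carbons in the substrate and four in the product, where it bears a positive charge, and Br2 appears as bromide. A sceptic who hears "the barrier" of this step has to ask two things before accepting any figure. Which kind of energy is meant? From which zero is it counted?

Both questions need a convention to begin with: values are gas-phase electronic energy, measured from the separated molecules, where nothing else is named. The neural network potential OrbMol v2 produced both energies and geometries. What does the bare electronic energy say? On this footing the saddle point carries a barrier that comes to 23.1 kcal/mol above the separated molecules, in electronic energy. The path was traced from a single starting conformer.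

What has to be added to reach a free energy? The vibrations enter, and the soft ones get a treatment of their own. In the treatment after Grimme, each vibration's entropy lies between that of a harmonic oscillator and that of a free rotor, the softer vibrations closer to the rotor, while zero-point energy and enthalpy stay harmonic. How far apart do the two kinds of energy lie? On the scale of free energy (298 K, 1 atm, Grimme's treatment of low modes), the barrier from the separated molecules is 13.4 kcal/mol higher than in electronic energy. The saddle point then carries a barrier that comes to 36.5 kcal/mol above the separated molecules, in free energy.

That leaves the zero. Two partners offer two candidates: the isolated molecules, and the substrate and the bromoethane held together as one minimum. Taken from that pair, the saddle point carries a barrier that comes to 26.7 kcal/mol above the partners' complex, in electronic energy. How far apart do the two zeros lie? From the two partners' complex the electronic barrier is 3.6 kcal/mol higher than from the separated molecules. The fourth figure for the same saddle point is a barrier that comes to 28.7 kcal/mol above the complex of the two partners, in free energy. The potential mimics ωB97M-V with def2-TZVPD.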